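The reaction as drawn is `COC(=O)c1ccc([SiH2:3][C:2](C)=[O:4])cc1>>COC(=O)c1ccc([SiH2:3][O:4][C:2]C)cc1`. The step drawn here, read from left to right, is a 1,2-shift of silicon from carbon to oxygen in an acylsilane.

In the reactant, Si3 bears two hydrogens, a benzene ring and C2, and C2 bears a methyl group and a doubly bonded O4. Si3 is the atom that joins the ring to this acetyl group. The six-membered ring carries a methyl ester group para to Si3, attached through the carbonyl carbon of the ester. Three atoms surround C2 in the reactant: Si3, O4 and the methyl carbon. Neither structure carries a formal charge.

In the product, O4 stands between Si3 and C2, and Si3 is bonded to O4 at the position that C2 held in the reactant. The product is a carbene. Its carbene carbon is C2, which has two neighbours as drawn: O4 and the methyl carbon. O4 has one neighbour in the reactant and two in the product.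

On the product side, Si3-O4 is the new bond. Si3-C2 breaks and is gone from the product. C2-O4 drops to a single bond.

Electronic energies in the gas phase are used throughout; each reaction energy is taken between the reactant and the product, each at its lowest located minimum; one set of geometries, optimised at B3LYP-D3(BJ)/def2-SVP, serves both levels. For this step the calculation gives a reaction energy of 25.7 kcal/mol at M06-2X/def2-TZVP and of 26.2 kcal/mol at ωB97M-V/def2-TZVP; the shift is +0.5 kcal/mol. Over 105 counted steps of this class, the median shift is +0.6 kcal/mol and eight of ten fall between +0.3 kcal/mol and +0.8 kcal/mol; this step is among those counted and lies inside that span. For a further step in this class, its reaction energy at M06-2X/def2-TZVP plus 0.6 kcal/mol stands for the one at ωB97M-V/def2-TZVP, with a margin of 0.3 kcal/mol (how far that span reaches from its median); the margin is on the shift between the two levels alone, not on how accurate either level is. Worked on this step, 25.7 kcal/mol plus 0.6 kcal/mol makes 26.3 kcal/mol, against 26.2 kcal/mol at ωB97M-V/def2-TZVP, a gap of 0.1 kcal/mol, inside the margin.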